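`[H]/N=[CH:7]\[NH2:5].N=[C:8]=[O:2]`

Student: How much does the barrier of this step differ from one level of theory to the next?

Tutor: Begin with the groups around the reacting atoms. One molecule has a carbon, C7, that carries the amino group N5, a doubly bonded nitrogen and a hydrogen. In the other molecule, the carbon C8 stands between a doubly bonded nitrogen and the doubly bonded oxygen O2. The reaction as drawn is `[H]/N=[CH:7]\[NH2:5].N=[C:8]=[O:2]>>[H]/N=[C:8](\[O:2]/[CH:7]=N\[H])[NH2:5]`.

Now read across the arrow. Two bonds form, N5-C8 and C7-O2. N5-C7 breaks, and C8-O2 drops to a single bond. So the amino group ends up on C8, and O2 bridges C8 and C7 in the product. At the saddle point, the reacting atoms N5, C7, O2 and C8 form a ring of four atoms.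

That saddle point and the minima on both sides were optimised at B3LYP-D3(BJ)/def2-SVP in gas phase. Every other level here is a single point on those geometries, so each brings a new energy and leaves the structures untouched. How high is the barrier at the geometry's own level? What do the other levels give, and how far does each lie from that first value?

Unless something else is named, an energy here is an electronic energy at B3LYP-D3(BJ)/def2-SVP in the gas phase, and a barrier is counted from the separated molecules. For this four-atom rearrangement of bonds, the calculation gives a 44.8 kcal/mol barrier in electronic energy above the separated molecules at B3LYP-D3(BJ)/def2-SVP in the gas phase.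

Next comes M06-2X/def2-TZVP. The same step now carries a 48.3 kcal/mol barrier in electronic energy above the separated molecules at M06-2X/def2-TZVP//B3LYP-D3(BJ)/def2-SVP in the gas phase. Set against the starting value, in electronic energy in the gas phase, the change from B3LYP-D3(BJ)/def2-SVP to M06-2X/def2-TZVP//B3LYP-D3(BJ)/def2-SVP raises the barrier, counted from the separated molecules, by 3.4 kcal/mol.

The remaining level is ωB97M-V/def2-TZVP. Here the step carries a 47.0 kcal/mol barrier in electronic energy above the separated molecules at ωB97M-V/def2-TZVP//B3LYP-D3(BJ)/def2-SVP in the gas phase. Against the same starting value, in electronic energy in the gas phase, the change from B3LYP-D3(BJ)/def2-SVP to ωB97M-V/def2-TZVP//B3LYP-D3(BJ)/def2-SVP raises the barrier, counted from the separated molecules, by 2.2 kcal/mol.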